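The bonds to be made and broken can be read from the atom labels in `Cl[C:6]([CH:7]=[CH2:1])=[CH2:3].CC[C:9](C)=[S:2]>>CC[C@@:9]1(C)[CH2:1][CH:7]=[C:6](Cl)[CH2:3][S:2]1`. The step drawn here, read from left to right, is a hetero-Diels-Alder reaction of a diene with a thiocarbonyl compound. The left side holds two molecules. The diene is an open chain of four carbons in the order C1, C7, C6, C3, with double bonds at C1-C7 and C6-C3. C1 and C3 are its two methylene ends, C7 carries one hydrogen, and C6 carries the chlorine. The thiocarbonyl compound has a carbon-sulfur double bond, C9-S2, and C9 also carries a methyl group and an ethyl group. The right side holds one molecule, a six-membered ring of five carbons and one sulfur. Two new single bonds tie the partners to each other: C1-C9 forms at one end of the diene, and C3-S2 forms at the other. C9-S2 drops to a single bond. In the diene, C1-C7 drops to a single bond, C6-C3 drops to a single bond, and C7-C6 rises to a double bond. C1 and C3 are now ring methylene groups, and S2 is bonded to two carbons, C3 and C9. C9 now has four different groups on it, methyl, ethyl, C1 and S2, and the product is drawn with one defined configuration at that centre. The geometries come from B3LYP-D3(BJ)/def2-SVP and stay the same at both levels; the energies are electronic, in the gas phase; each reaction energy is taken between the separate, relaxed molecules of the two sides. At B3LYP-D3(BJ)/def2-SVP this step's reaction energy is -39.2 kcal/mol; at B3LYP-D3(BJ)/def2-TZVP it is -33.4 kcal/mol: a shift of +5.8 kcal/mol. Over 160 counted steps of this class, the same change of level shifts the reaction energy by +5.4 kcal/mol in the median, by +4.4 kcal/mol to +6.3 kcal/mol in eight of ten; among those counted, this step lies inside that span. Given a further step of the class, the estimate of the reaction energy at B3LYP-D3(BJ)/def2-TZVP is the value at B3LYP-D3(BJ)/def2-SVP plus 5.4 kcal/mol, allowing 1.0 kcal/mol, as far as that span reaches from the median; the margin tells how well the one level can stand in for the other in this class, not how accurate either is. This step by the rule: -39.2 kcal/mol plus 5.4 kcal/mol comes to -33.8 kcal/mol, where B3LYP-D3(BJ)/def2-TZVP gives -33.4 kcal/mol, 0.4 kcal/mol away, inside the margin; if the 5.4 kcal/mol is left out, the gap comes to 5.8 kcal/mol. With the geometries unchanged, a better level, ωB97M-V/def2-TZVP, gives this step a reaction energy of -41.2 kcal/mol.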